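Which bonds, named by their atom labels, have to be made and broken in the step `CC/[CH:7]=[CH:6]/[CH:9]=[CH2:1].N#C/[CH:5]=[CH:3]/Cl>>CC[C@H:7]1[CH:6]=[CH:9][CH2:1][C@H:5](C#N)[C@H:3]1Cl`? The step drawn here, read from left to right, is a Diels-Alder reaction. C1-C5 and C7-C3 are the two bonds to make, each joining a carbon of one reactant to a carbon of the other. The bonds given up are double bonds of the reactants: C1-C9 drops to a single bond, C6-C7 drops to a single bond, and C5-C3 drops to a single bond. C9-C6, drawn single on the left, rises to a double bond. The left side holds two molecules. One is an open chain of six carbons: C1 is a methylene end, C7 bears an ethyl group, and the chain is drawn trans across C6-C7. The other is an alkene with a cyano group on C5 and a chlorine atom on C3, drawn trans across C5-C3. The right side holds one molecule, a six-membered carbocycle running C1, C9, C6, C7, C3, C5. In this ring the ethyl-bearing C7 and the chlorine-bearing C3 are neighbours, and the cyano-bearing C5 stands next to C3. C7, C3 and C5 each carry one hydrogen and are drawn as stereocentres. One set of geometries, optimised at B3LYP-D3(BJ)/def2-SVP, serves both levels; reaction energies are differences between the separate, relaxed molecules of the two sides; electronic energies in the gas phase are used throughout. At B3LYP/def2-SVP this step's reaction energy is -35.3 kcal/mol; at B3LYP-D3(BJ)/def2-SVP it is -46.4 kcal/mol; that is a shift of -11.1 kcal/mol. Over 4,069 counted steps of this class, shifts run from -11.3 kcal/mol to -7.7 kcal/mol in eight cases of ten, with a median of -9.3 kcal/mol; this step, one of those counted, lies inside that span. For a further step in this class, its reaction energy at B3LYP/def2-SVP less 9.3 kcal/mol stands for the one at B3LYP-D3(BJ)/def2-SVP, usually to within 2.0 kcal/mol, that span's farthest reach from its median; it is the shift's spread that the margin measures: how near either level comes to the true value is another matter. For this step the rule yields -35.3 kcal/mol less 9.3 kcal/mol, that is -44.6 kcal/mol; the value computed at B3LYP-D3(BJ)/def2-SVP is -46.4 kcal/mol; the difference, 1.8 kcal/mol, is inside the margin.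

How often such an estimate holds was counted on some computed cases of the class; for further cases it may hold less often.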